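We begin with the bonds that form and break, and we write the whole step on the board first: `[CuH:1]<-1(<-[C]2N(C)C(C)=C(C)N2C)<-[CH2:2]=[CH:4]1COc1c2c(CCN(C)CC2)ccc1>>[Cu:1]([CH2:2][CH2:4]COc1c2c(ccc1)CCN(C)CC2)<-[C]1N(C(=C(C)N1C)C)C`. As the drawing has it, C4-H1 forms while Cu1-H1 and Cu1-C4 break. What happens here is the shift of a hydride from copper to the inner carbon of a bound alkene.

Now we read what sits on the metal. The ligands on Cu1 at the start include a tetramethyl imidazolylidene carbene. Beside that carbene carbon, Cu1 carries H1 and holds the alkene C2-C4 side-on, through both of its carbons. C2 is a terminal methylene. C4 bears one hydrogen and a methylene group, and that group leads through an ether oxygen to a benzene ring. The benzene ring is fused to a seven-membered ring, which holds a tertiary amine with a methyl group on its nitrogen. At the finish we draw an alkyl copper, with Cu1 on C2 and the carbene still in place, while the ether side chain stays on C4.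

Behind both energies and geometries stands OrbMol v2 (a neural network potential); the potential was trained to reproduce ωB97M-V/def2-TZVPD, and a small network, taught at that level on copper hydride insertions that leave copper on the inner carbon and on like steps at other metals, but on none that leave copper on the end carbon, corrected both geometries and energies. With that in hand, we turn to what the drawing leaves open. Does this account cover both senses of addition across the alkene? The direction of addition was set by the drawing and not found by the calculation, and the direction with Cu1 on C4 is not told here. Does the amine or the aromatic ring enter the contest for the copper? No other reactive group of the molecule was tried. Which spin state do we assign to the complex? The complex was taken as a singlet throughout.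

We follow the shape next, and we take the migrating hydrogen first. At the outset Cu1-H1 is 1.57 Å, at the top 1.62 Å. C4-H1 is 1.60 Å at the top. We then look at the carbon that receives it. Cu1-C4 is 2.03 Å both at the outset and at the top. The alkene bond itself goes on the board beside these. C4-C2 is 1.38 Å at the outset and 1.45 Å at the top. And what can we write for the finish? Bond lengths at the end are left out, as too few were checked.

Last come the energies. Gas-phase electronic energy is meant, counted from the starting minimum. The climb from the start to the top costs an activation barrier of 12.1 kcal/mol. One starting conformer stands behind the barrier. Counted from the start, the final form is 24.6 kcal/mol lower. Beside that we write an activation barrier of 36.7 kcal/mol for the way back. What do we keep in mind as we read these figures on the board? Zero-point energy is left out of the electronic energies, and a hydrogen moves in this step.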